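The bond to be made in `N[C@H:3]([C:7](=O)O)[CH:1]=[C:2]=[O:6]>>N/[CH:3]=[CH:1]/[C:2](=[O:6])[C:7](=O)O` is C7-C2. The bond to be broken is C3-C7. What is called its class here: steps of two public data sets, computed anew, whose bonds form, break and change in order between the same elements and in the same pattern as this one's. The reactant is an amino acid that also contains a ketene unit. Its alpha carbon, C3, is a stereocentre as drawn and bears four groups: the amino group, one hydrogen, the carboxylic acid group attached through C7, and C1. C1 bears one hydrogen and is joined to C2 by a double bond. C2, the central carbon of the ketene unit, has a second double bond, to O6, and bears no hydrogen. The three carbons C3, C1 and C2 form a chain, and the carboxylic acid group passes from one end of that chain to the other, from C3 to C2, as a unit: both of its oxygens stay on C7, and its acidic hydrogen stays on its oxygen. No bond to hydrogen or to the amino nitrogen is on the list of changes. C3-C1 rises to a double bond, and C1-C2 drops to a single bond. C2 and O6 are drawn with a double bond in both structures. The product is an open-chain alpha-keto acid with an enamine unit: C2 is now a ketone carbon bonded to C1 and C7, and the stereocentre at C3 is gone, with the amino group and the keto acid chain drawn trans across the new double bond. At the saddle point, C1, C2, C3 and C7 form a four-membered ring of reacting atoms, and O6 lies outside it. Electronic energies in the gas phase, barriers from the minimum at the reactant end of the path; both levels on geometries from B3LYP-D3(BJ)/def2-SVP. From M06-2X/def2-TZVP to ωB97M-V/def2-TZVP this step's barrier goes from 53.8 kcal/mol to 53.1 kcal/mol: by -0.7 kcal/mol. In its class, 808 steps computed alike, the same change comes to +0.4 kcal/mol in the median and to between -1.1 kcal/mol and +2.2 kcal/mol in eight of ten: this step lies inside that span. The class's median move, +0.4 kcal/mol, is small: what counts on a next step of this class computed alike is the allowance: the barrier at M06-2X/def2-TZVP with the median added came within 1.8 kcal/mol of the barrier at ωB97M-V/def2-TZVP in eight of ten or more of these steps. This step's own sum, 54.2 kcal/mol, misses its barrier at ωB97M-V/def2-TZVP by 1.1 kcal/mol: within the allowance; taken as it is, the barrier at M06-2X/def2-TZVP misses that at ωB97M-V/def2-TZVP by 0.7 kcal/mol; this step is one of the 808 steps counted.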